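The bonds at stake in `CO[C:6]1=[CH:5][CH:7]=[CH:2]C1.CC(=O)[C:3]#[CH:9]>>CO[C@@:6]12C[C@@H:2]([CH:7]=[CH:5]1)[C:3](C(C)=O)=[CH:9]2` are C6-C9 and C2-C3, the two that form, and no bond of the drawing breaks outright. The drawing also asks for changes among the bonds that stay. C6-C5 drops to a single bond, and C7-C2 drops to a single bond, while C5-C7 rises to a double bond. C9-C3, the triple bond of the alkyne, drops to a double bond. In the five-membered ring of the first reactant, C6 carries a methoxy group and is linked to C2 through a methylene carbon. The alkyne carries an acetyl group on C3 and a hydrogen on C9. In the product, C6, C5, C7, C2, C3 and C9 form a six-membered ring, and the methylene carbon bridges C6 and C2. That ring holds two double bonds, C5-C7 and C9-C3.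

The step drawn here, read from left to right, is a Diels-Alder reaction with an alkyne as the dienophile. Turning an acyl group about its bond to the alkyne carbon can give more than one saddle point, and only one of them is given here, so its barrier is not shown to be the lowest; in a check of twelve reactions of ester and ketone alkynes (b3lyp-d3bj with def2-svp, three starts each, one group turned) two or three were found, the next about as high as the lowest on ten.

How high is the saddle point of this step? How does that figure change with the method used for the energy, on unchanged structures? What energy separates the two ends of the path? A figure for the saddle point needs its terms stated. The level is ωB97M-V/def2-TZVP//B3LYP-D3(BJ)/def2-SVP in the gas phase, the energies are given in electronic energy and a barrier is counted from the separated molecules, unless something else is named. For the saddle point that joins these structures, the calculation arrives at a barrier that comes to 16.1 kcal/mol above the separated molecules, in electronic energy at ωB97M-V/def2-TZVP//B3LYP-D3(BJ)/def2-SVP in the gas phase.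

Now the structures stay as they are, and the method for the energy alone is varied. Keeping the structures of the saddle point and of the minima on both sides as B3LYP-D3(BJ)/def2-SVP gave them, the barrier in electronic energy above the separated molecules in the gas phase is 10.6 kcal/mol at B3LYP-D3(BJ)/def2-SVP, 9.1 kcal/mol at B3LYP-D3(BJ)/6-31G(d), 10.0 kcal/mol at PBE0-D3(BJ)/def2-TZVP, 16.3 kcal/mol at ωB97X-D/6-311+G(d,p) and 16.1 kcal/mol at ωB97M-V/def2-TZVP. The same figures can also be read as shifts from the level that produced the geometries. Set in that form, with B3LYP-D3(BJ)/def2-SVP as the reference, B3LYP-D3(BJ)/6-31G(d)//B3LYP-D3(BJ)/def2-SVP gives a barrier, counted from the separated molecules, that is 1.5 kcal/mol lower, in electronic energy in the gas phase. For the next method in the comparison, with B3LYP-D3(BJ)/def2-SVP as the reference, PBE0-D3(BJ)/def2-TZVP//B3LYP-D3(BJ)/def2-SVP moves the barrier, counted from the separated molecules, by no more than 0.6 kcal/mol, in electronic energy in the gas phase: the two values count as about the same. The last shift belongs to a range-separated method named in the series: with B3LYP-D3(BJ)/def2-SVP as the reference, ωB97X-D/6-311+G(d,p)//B3LYP-D3(BJ)/def2-SVP gives a barrier, counted from the separated molecules, that is 5.7 kcal/mol higher, in electronic energy in the gas phase.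

What remains is where the step leads, the bridged product with its new bonds C6-C9 and C2-C3. The step has a reaction energy of -35.2 kcal/mol between the minima at the two ends of the path, in electronic energy at ωB97M-V/def2-TZVP//B3LYP-D3(BJ)/def2-SVP in the gas phase. The path shows a reaction energy of -32.3 kcal/mol between the minima at the two ends of the path, in electronic energy at B3LYP-D3(BJ)/def2-SVP in the gas phase.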